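Start with the neighbours of the reacting atoms in `c1(C(F)(F)F)[c:3]c(c(cc1)S(=O)(C)=O)N(C(Nc1cnc(Oc2ccc(cc2)-c2c(ncc(c2)Cl)N)nc1)=O)C[CH:7]=[CH2:2]>>c1(-c2ccc(Oc3ncc(cn3)NC(=O)N3c4c(ccc([c:3]4[C@H:7]([CH2:2])C3)C(F)(F)F)S(=O)(=O)C)cc2)c(N)ncc(c1)Cl`. C3 is the ring carbon that carries the unpaired electron as drawn. One of its neighbours bears the trifluoromethyl group and the other bears a nitrogen. That nitrogen carries the urea carbonyl and the allyl group, and the next ring carbon round from it holds the methylsulfonyl group. In the allyl group, C7 is the inner alkene carbon, joined to the methylene on nitrogen, and C2 is the terminal methylene.

The drawing shows a five-membered ring closure by an aryl radical on an allyl group. One bond is drawn as new: C7-C3 forms. C2-C7 falls to a single bond, and the product as drawn has its unpaired electron on C2, in a methylene attached to the new ring.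

Open questions: how far apart are C7 and C3 in the transition state? How much has C2-C7 changed there? How high is the barrier, and where does the step end?

Between those two carbons the calculation finds C7-C3 measuring 2.37 Å at the transition state, with a C2-C7 distance of 1.34 Å at the transition state beside it. For comparison, the alkene bond shows C2-C7 of length 1.32 Å at the path's start. The new bond and the former alkene bond come out as C7-C3 at 1.53 Å at the product end and C2-C7 at 1.48 Å at the product end of the path.

Now the energies: numbers mean gas-phase free energy (298 K and 1 atm, low modes treated after Grimme), measured from the reactant-side minimum. The neural network potential OrbMol v2 yielded both energies and geometries. The climb comes out as a 1.5 kcal/mol barrier. And the overall balance of the step? It has a reaction energy that comes to -33.1 kcal/mol from start to end of the path. The path began from a single starting conformer. The potential approximates ωB97M-V in def2-TZVPD.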